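What could the forecaster see? It had the drawn structures, the list of bonds that change, the method and the medium. It saw no number of the calculation.

What do the structures show? The reactant is `C/[C:9](=[N:3]/[OH:2])[C:7](N)=O`. An oxime carbon, C9, carries a methyl group and the amide carbon C7; the oxime nitrogen N3 carries the hydroxyl oxygen O2. The products are `C[C:9]#[N:3]` and `N[C:7](=O)[OH:2]`. Between these pictures, C7-O2 forms, C7-C9 breaks and O2-N3 breaks. The four reacting atoms C9, N3, O2 and C7 make a ring of four at the saddle point.

How high did the forecaster think the barrier would be? The forecaster reasoned that the amide nitrogen feeds electron density into the carbonyl group, so that C7 would be a reluctant partner for the incoming oxygen. It reasoned that no acid and no solvent is at hand to make the hydroxyl oxygen a willing leaving group from nitrogen. The forecaster concluded that two bonds would have to be paid for inside a tight small ring, and that the barrier should therefore be a high one.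

What did it picture at the saddle point? The forecaster expected the new bond from C7 to O2 to be only partly made. It expected the bond from O2 to N3 to be stretched beyond its normal length. The forecaster judged that bond making and bond breaking would balance in a step with a strong driving force, so it expected a central transition state.

What geometry does the calculation give? The saddle point shows C7-O2 at 1.73 Å and C7-C9 at 1.69 Å and O2-N3 at 1.98 Å at the transition state.

How far has each bond changed there? A word on terms comes with the answer: by bond order is meant the Wiberg bond order in the IAO basis, by charge the IAO charge, at B3LYP-D3(BJ)/def2-SVP on the data set's geometries. The calculation gives a C7-O2 bond order of 0.53 at the transition state, a C7-C9 bond order of 0.63 and an O2-N3 bond order of 0.45. Expressed as shares of each bond's change: C7-O2 has made 51% of its change in bond order, and O2-N3 has made 56% of its change in bond order. For the carbon-carbon bond, C7-C9 has made 32% of its change in bond order. Over the three of them, the three forming and breaking bonds have made 46% of their change in bond order on average. The fourth bond of the ring, between the oxime carbon and nitrogen, comes out with a C9-N3 bond order of 2.14.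

Where does the charge sit in the ring? The calculation gives C7 with a charge of 0.52 e and O2 with a charge of -0.53 e.

How are the energies counted? For all that come next, barriers are counted from the reactant as the data set optimised it on its own; unless something else is named they are given in electronic energy, in the gas phase, at B3LYP-D3/TZVP. The saddle point and the energies, at B3LYP-D3/TZVP, come from the RGD1 data set, which assigned the saddle point to this reaction with a trained classifier and reports no path followed from it at a DFT level; ours, on the data set's geometries, are the bond orders and charges, at B3LYP-D3(BJ)/def2-SVP.

How high is the climb? The calculation gives a barrier of 53.4 kcal/mol in electronic energy at B3LYP-D3/TZVP in the gas phase (above the reactant as the data set optimised it on its own).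

What lies on the other side? The calculation gives a reaction energy in electronic energy at B3LYP-D3/TZVP in the gas phase (between the molecules of the two sides, each as the data set optimised it on its own) that comes to -28.9 kcal/mol. For the way back it gives an 82.3 kcal/mol reverse barrier in electronic energy at B3LYP-D3/TZVP in the gas phase (above the separate products, each as the data set optimised it on its own).

What became of each item of the forecast? On the barrier: the blind forecast of 48.0 kcal/mol for the barrier in electronic energy at B3LYP-D3/TZVP in the gas phase (above the reactant as the data set optimised it on its own) lies 5.4 kcal/mol under the calculated value. On the new carbon-oxygen bond: the blind forecast of 1.95 Å for C7-O2 at the transition state is 0.22 Å longer than the calculated value. On the nitrogen-oxygen bond: the forecast of 1.80 Å for O2-N3 is 0.18 Å shorter than the calculated value. On the position of the saddle point: the blind forecast that the transition state would be central holds: the saddle point is central.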